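How high is the barrier when a boryl group on copper passes to an alkene already held by the metal? The drawing gives the start of the answer: `[Cu:5]<-1(<-[P:1](C(C)(C)C)(C(C)(C)C)C(C)(C)C)(<-[CH2:2]=[CH:4]1[C@]1(C)[C@H](CC2=C(C(=O)N[C@@H]2C1)C)C(C(OC)=O)=C)[B:3]1OCCO1>>[Cu:5](<-[P:1](C(C)(C)C)(C(C)(C)C)C(C)(C)C)[C@@H:4]([CH2:2][B:3]1OCCO1)[C@]1(C)[C@H](CC2=C(C(N[C@@H]2C1)=O)C)C(C(OC)=O)=C`

What happens here is the shift of a boryl group from copper to the end carbon of a bound alkene. In the starting complex Cu5 carries tri-tert-butylphosphine and a boryl group; an arrow in the drawing shows a ligand atom that lends electrons to the metal, and neighbouring carbons with arrows are held side-on as one unit. The alkene C2-C4 stands on a quaternary ring carbon of a fused lactam framework, and the neighbouring ring carbon carries a methyl acrylate group. The boryl group on Cu5 is a ring built from ethylene glycol, with B3 held between its oxygen atoms. In the drawing C2-B3 forms, and Cu5-B3 and Cu5-C2 break. The energies and structures are those of a neural network potential named OrbMol v2; OrbMol v2 imitates ωB97M-V/def2-TZVPD, and a small network trained at this level on similar steps corrected geometries and energies alike. The complex was computed as a singlet at all three points.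

The forecaster was given the structures, the type of step, the method and a remark on the start, and no number. The forecaster judged the boryl group a strong electron donor that pushed density onto copper, and mistakenly took this to leave the alkene only weakly held through back-donation, which more density on the metal in fact strengthens. It reasoned that the fairly open, electrophilic boron had a usable empty orbital and that its compact glycol ring offered little steric resistance. It expected that orbital to accept density from C2, the unhindered end of the alkene, while copper slid onto the internal carbon C4. It placed the saddle point early to middling and expected Cu5-B3 to stretch only modestly, with boron still bridging to copper as the new bond to C2 formed. It reasoned that the cost lay in rotating the alkene into the plane of the bond between copper and boron, and in pushing copper toward C4, where the bulky phosphine pressed against the crowded quaternary neighbour. It still judged the barrier low overall, the alkene being bound before the step began. It expected a strongly downhill step to a linear alkyl copper, with a strong new carbon-boron bond paid for by a carbon-carbon pi bond, and it trimmed that gain somewhat for the crowding at C4 and the lost hold on the alkene.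

Gas-phase electronic energy is meant, measured from the first minimum. The calculation places a saddle point 8.8 kcal/mol above the start. A single initial conformer lies behind the barrier. For the barrier the forecast was 11.0 kcal/mol, 2.2 kcal/mol too high. The second minimum sits 27.4 kcal/mol below the first, and the guess for end minus start, -24.0 kcal/mol, lay 3.4 kcal/mol too high.

After the step Cu5 carries the phosphine and C4, and the boron ring sits on C2 at the end of a new alkyl chain. Cu5-B3 goes from 2.05 Å before the step to 2.07 Å in the transition state; for Cu5-B3 at the saddle the guess was 2.12 Å, 0.05 Å too long. Cu5-C2 passes from 2.07 Å before the step to 1.99 Å at the transition state and to 2.91 Å after the step. Before the step Cu5-C4 is 2.21 Å, at the saddle point 2.01 Å, after the step 1.97 Å. Before the step C4-C2 is 1.37 Å, at the transition state 1.47 Å, after the step 1.55 Å. Cu5-P1 is 2.30 Å before the step, 2.20 Å at the saddle and 2.23 Å after the step. C2-B3 is 1.56 Å after the step; no length is given for C2-B3 at the saddle, where the method is less sure. No other reactive group of the molecule was examined, and the drawing fixed the direction of addition, the calculation did not choose it, and the direction with Cu5 on C2 is not told here.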